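We stand at the reactant end of the path, with every bond still as drawn, so let us write the whole step on the board: `COCC[C@@:2]1([O:5]C)[N:4]=[N:6]1>>COCC[C:2][O:5]C.[N:4]#[N:6]`. The step drawn here, read from left to right, is a loss of dinitrogen from a diazirine to a carbene.

Take the left-hand side. The molecule holds a three-membered ring. Its atoms are C2, N4 and N6, and a double bond is drawn between N4 and N6. C2 is the one carbon of the ring, and it has four neighbours: N4, N6, O5 and the carbon of a side chain. O5 belongs to a methoxy group. The side chain runs through two methylene groups to a second methoxy group.

Now the right-hand side. C2 has two neighbours, O5 and the chain carbon, and it carries no bond to nitrogen. N4 and N6 stand apart as a molecule of their own, bonded only to each other. Reading across, we see which bonds must go: C2-N4 and C2-N6 break, and no bond forms. N4-N6 rises to a triple bond. The side chain and its methoxy group appear on both sides with the same neighbours.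

We walk the path from left to right and put each question as we reach it. Two conventions go on the board so that we all read the numbers alike. What follows is electronic energy at B3LYP-D3(BJ)/def2-SVP in the gas phase wherever nothing else is named, with each barrier counted from the minimum at the reactant end of the path. In the same way, bond orders are Wiberg bond orders in the IAO basis. The path runs in one stage.

Our eyes go to C2-N4 and C2-N6, the bonds that join the nitrogens to C2: 25% into the stretch of the path in which the bonds change, the electronic energy at B3LYP-D3(BJ)/def2-SVP in the gas phase stands at 27.1 kcal/mol above the minimum at the reactant end of the path; C2-N4 is 1.96 Å long (bond order 0.58), C2-N6 is 1.67 Å long (0.74).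

Where does the transition state lie? The transition state lies at 29% of the stretch of the path in which the bonds change.

How high is the saddle point above the ring? The calculation gives a barrier of 27.4 kcal/mol in electronic energy above the minimum at the reactant end of the path at B3LYP-D3(BJ)/def2-SVP in the gas phase. Beside it stands a barrier of 29.4 kcal/mol in electronic energy above the minimum at the reactant end of the path at ωB97M-V/def2-TZVP//B3LYP-D3(BJ)/def2-SVP in the gas phase.

How far have the bond changes come at the transition state? Judged by how far the bond changes have come at the transition state, 35% on average (under 40% early, over 60% late), the transition state is early; the per cent of the stretch says where it lies on the way, which is another measure.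

Past the transition state we stay with the same atoms, C2, N4 and N6, and look at C2-N4 and C2-N6 once more: 98% into the stretch of the path in which the bonds change, the electronic energy at B3LYP-D3(BJ)/def2-SVP in the gas phase stands at 5.6 kcal/mol above the minimum at the reactant end of the path; C2-N4 is 2.78 Å long (bond order 0.04), C2-N6 is 2.56 Å long (0.06). The point at 98% of that stretch is not the path's end: its energy stands 4.9 kcal/mol above the minimum at the product end of the path. The step has a reaction energy in electronic energy between the minima at the two ends of the path at B3LYP-D3(BJ)/def2-SVP in the gas phase that comes to 0.7 kcal/mol. On the same geometries the more reliable ωB97M-V/def2-TZVP gives this step a reaction energy of -4.7 kcal/mol. In electronic energy the step is therefore downhill, not uphill.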